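Start with the bonds to be made and broken in `C[C:3](=[O:9])[N:7](C)[Si:1](C)(C)c1ccncc1>>C/[C:3]([O:9][Si:1](C)(C)c1ccncc1)=[N:7]\C`: Si1-O9 forms and Si1-N7 breaks. On the left, N7 carries Si1, a methyl group and C3, and O9 is joined to C3 alone, by a double bond. On the right, O9 is joined to C3 and Si1, and N7 carries C3 and the methyl group. N7-C3 rises to a double bond and C3-O9 drops to a single bond. C3 keeps its own methyl group, and silicon keeps its two methyl groups and its six-membered ring with one nitrogen in it. N7 and O9 are both joined to C3, so silicon passes between two neighbours of the same carbon.

The step drawn here, read from left to right, is a 1,3-shift of a silyl group from nitrogen to oxygen.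

The saddle point and the minima on both sides were optimised at B3LYP-D3(BJ)/def2-SVP, in the gas phase. The two other levels, PBE0-D3(BJ)/def2-SVP and ωB97M-V/def2-TZVP, are single points on those structures. How high is the barrier for this passage of silicon? How far does that figure differ from one level to the next? And what energy separates the two ends of the arrow?

Barriers are counted from the reactant at its lowest located minimum; unless something else is named they are given in electronic energy, in the gas phase, at B3LYP-D3(BJ)/def2-SVP. One swap of level keeps the basis set and changes the method. Set against B3LYP-D3(BJ)/def2-SVP, PBE0-D3(BJ)/def2-SVP//B3LYP-D3(BJ)/def2-SVP lowers the barrier, counted from the reactant at its lowest located minimum, by 1.6 kcal/mol, both in electronic energy in the gas phase. The other swap changes the basis set as well. Set against B3LYP-D3(BJ)/def2-SVP, ωB97M-V/def2-TZVP//B3LYP-D3(BJ)/def2-SVP lowers the barrier, counted from the reactant at its lowest located minimum, by 2.4 kcal/mol, both in electronic energy in the gas phase.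

Now the barriers themselves. Taking silicon from N7 across to O9 costs a barrier of 15.7 kcal/mol in electronic energy above the reactant at its lowest located minimum at B3LYP-D3(BJ)/def2-SVP in the gas phase. With the first swap, the same saddle point carries a barrier of 14.1 kcal/mol in electronic energy above the reactant at its lowest located minimum at PBE0-D3(BJ)/def2-SVP//B3LYP-D3(BJ)/def2-SVP in the gas phase. With the second swap, the calculation arrives at a barrier of 13.3 kcal/mol in electronic energy above the reactant at its lowest located minimum at ωB97M-V/def2-TZVP//B3LYP-D3(BJ)/def2-SVP in the gas phase.

That leaves the two ends, `CC(=O)N(C)[Si](C)(C)c1ccncc1` and `C/N=C(\C)O[Si](C)(C)c1ccncc1`. Between them the calculation finds a reaction energy of 4.1 kcal/mol in electronic energy between the separate, relaxed molecules of the two sides at B3LYP-D3(BJ)/def2-SVP in the gas phase. The first swap gives a reaction energy of 5.1 kcal/mol in electronic energy between the separate, relaxed molecules of the two sides at PBE0-D3(BJ)/def2-SVP//B3LYP-D3(BJ)/def2-SVP in the gas phase. The second swap gives a reaction energy of 2.4 kcal/mol in electronic energy between the separate, relaxed molecules of the two sides at ωB97M-V/def2-TZVP//B3LYP-D3(BJ)/def2-SVP in the gas phase.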